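Problem. Take the rearrangement `C=[C:6]([O:3]N)[C:4](O)=[O:8]>>C=[C:6]1[O:8][C:4]1(O)[O:3]N`. How high is the barrier, and is the transition state early, central or late? Convention for the answer: what follows is electronic energy at B3LYP-D3/TZVP in the gas phase wherever nothing else is named, with each barrier counted from the reactant as the data set optimised it on its own. The saddle point and the energies, at B3LYP-D3/TZVP, come from the RGD1 data set, which assigned the saddle point to this reaction with a trained classifier and reports no path followed from it at a DFT level; ours, on the data set's geometries, are the bond orders and charges, at B3LYP-D3(BJ)/def2-SVP.

Solution. Read the structures before anything else. In the reactant, C6 is the inner carbon of a terminal alkene; it carries the aminooxy oxygen O3 and the carboxyl carbon C4. C4 bears a hydroxyl group and the carbonyl oxygen O8. In the product, C6, O8 and C4 make a three-membered ring, the methylene group stays double-bonded to C6, and O3 with its amino group sits on C4 beside the hydroxyl group.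

Set the two pictures side by side and the bond list falls out. C4-O3 forms. C6-O8 forms. C6-O3 breaks. C4-O8 drops to a single bond. So O3 changes its carbon partner and O8 bridges the two carbons. The reacting atoms C6, O3, C4 and O8 form a ring of four atoms at the transition state.

Questions to settle: how do the three distances look at the saddle point, how far has each bond changed there, where does that place the transition state, and what does it cost?

Distances: the calculation gives lengths of 1.59 Å for C4-O3 and 2.16 Å for C6-O8 and 2.25 Å for C6-O3 at the transition state.

A note on definitions: charges are IAO charges and bond orders are Wiberg bond orders in the IAO basis, at B3LYP-D3(BJ)/def2-SVP on the data set's geometries. For the two new bonds, the bond order of C6-O8 at the transition state, 0.33, is smaller than that of C4-O3, 0.62. For the other two, the calculation gives C6-O3 with a bond order of 0.24 at the transition state and C4-O8 with a bond order of 1.27.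

How far has each come? In shares of the change: C4-O3 stands at 63% of its change in bond order, C6-O8 stands at 29% of its change in bond order, and C6-O3 stands at 80% of its change in bond order. Against the ring-closing bond, at the transition state, C6-O3 is further along than C6-O8. How evenly do the bonds change? The calculation gives a synchronicity of 0.75 at the transition state.

Where does the transition state sit? The averaged figure: on average the three forming and breaking bonds stand at 57% of their change in bond order at the transition state. On that basis the transition state is central.

Now the energies. For the forward step the calculation gives a barrier in electronic energy at B3LYP-D3/TZVP in the gas phase (above the reactant as the data set optimised it on its own) that comes to 87.3 kcal/mol. Between the two sides it gives a reaction energy in electronic energy at B3LYP-D3/TZVP in the gas phase (between the molecules of the two sides, each as the data set optimised it on its own) that comes to 46.0 kcal/mol. For the way back it gives a reverse barrier in electronic energy at B3LYP-D3/TZVP in the gas phase (above the product as the data set optimised it on its own) that comes to 41.3 kcal/mol.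

Answer: a barrier of 87.3 kcal/mol in electronic energy at B3LYP-D3/TZVP in the gas phase (above the reactant as the data set optimised it on its own); a central transition state.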